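In `C=C(C)[CH2:6][NH:1][CH2:5][C:2](N)=O` the nitrogen N1 carries one hydrogen and two carbon arms. One arm is C6, a methylene carbon joined to a carbon that bears a methyl group and a terminal double bond; H6 is one of the two hydrogens on C6. The other arm is C5, a methylene carbon joined to C2, the carbonyl carbon of a primary amide group.

What becomes of these atoms? The step as drawn is `C=C(C)[CH2:6][NH:1][CH2:5][C:2](N)=O>>C=C(C)/[CH:6]=[NH+:1]\[CH2-:5].N[CH:2]=O`. H6 moves from C6 to the amide carbon. The C6-H6 bond breaks, the C2-H6 bond forms, and the C5-C2 bond breaks. One molecule becomes two: `N[CH:2]=O`, which holds C2 and H6, and `C=C(C)/[CH:6]=[NH+:1]\[CH2-:5]`, with a formal positive charge on N1 and a formal negative charge on C5.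

Where does the energy of this step stand? The saddle point and the minima on both sides were optimised at B3LYP-D3(BJ)/def2-SVP in the gas phase, and each further level here is a single point on those geometries. Unless something else is named, an energy here is an electronic energy at B3LYP-D3(BJ)/def2-SVP in the gas phase, and a barrier is counted from the minimum at the reactant end of the path. The step has a barrier in electronic energy above the minimum at the reactant end of the path at B3LYP-D3(BJ)/def2-SVP in the gas phase that comes to 66.7 kcal/mol. Between its two ends the calculation finds a reaction energy in electronic energy between the minima at the two ends of the path at B3LYP-D3(BJ)/def2-SVP in the gas phase that comes to 38.5 kcal/mol.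

What comes out with the same basis set at B3LYP/def2-SVP? Here the step has a barrier in electronic energy above the minimum at the reactant end of the path at B3LYP/def2-SVP//B3LYP-D3(BJ)/def2-SVP in the gas phase that comes to 68.1 kcal/mol. Its two ends are separated by a reaction energy in electronic energy between the minima at the two ends of the path at B3LYP/def2-SVP//B3LYP-D3(BJ)/def2-SVP in the gas phase that comes to 36.0 kcal/mol. How large is the shift in the barrier? Set against B3LYP-D3(BJ)/def2-SVP, B3LYP/def2-SVP//B3LYP-D3(BJ)/def2-SVP raises the barrier, counted from the minimum at the reactant end of the path, by 1.4 kcal/mol, both in electronic energy in the gas phase.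

The remaining level, ωB97M-V/def2-TZVP, differs from the geometry's own level in functional and in basis set. What does it give on the same structures? The saddle point stands at a barrier in electronic energy above the minimum at the reactant end of the path at ωB97M-V/def2-TZVP//B3LYP-D3(BJ)/def2-SVP in the gas phase that comes to 74.7 kcal/mol. For the two ends, the calculation has a reaction energy in electronic energy between the minima at the two ends of the path at ωB97M-V/def2-TZVP//B3LYP-D3(BJ)/def2-SVP in the gas phase that comes to 46.9 kcal/mol. And the shift in the barrier? Set against B3LYP-D3(BJ)/def2-SVP, ωB97M-V/def2-TZVP//B3LYP-D3(BJ)/def2-SVP raises the barrier, counted from the minimum at the reactant end of the path, by 8.0 kcal/mol, both in electronic energy in the gas phase.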